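`F[C:5]1=[CH:8][CH:2]=[CH:1][C@H:3]1[SiH3:9]>>F[C:5]1([SiH3:9])[CH:8]=[CH:2][CH:1]=[CH:3]1`

`N#Cc1ccc([C:5]2=[CH:8][CH:2]=[CH:1][C@@H:3]2[SiH3:9])cc1>>N#Cc1ccc([C:5]2([SiH3:9])[CH:8]=[CH:2][CH:1]=[CH:3]2)cc1`

The pair shown is made of two reactions of a single class: each time, from left to right as drawn, a [1,5]-sigmatropic shift of a silyl group around a cyclopentadiene ring.

The single change between the two reactions is the group on C5: the fluoro member has a fluorine atom there, and the 4-cyanophenyl member has a benzene ring, joined to C5 through one ring carbon and carrying a cyano group on the ring carbon opposite. On the left-hand side of each reaction stands a five-membered carbon ring with two double bonds. Its C3 holds the silyl group and a hydrogen, and C5, the ring neighbour of C3, holds the changed group. On the right-hand side, C5 holds both the silyl group and the changed group, and C3 holds its hydrogen. The right-hand side has the new bond Si9-C5, and Si9-C3 is lost. In the ring, C5-C8 and C2-C1 each drop to a single bond, and C3-C1 and C8-C2 each rise to a double bond. The changed group stands on C5 on both sides, directly on an atom whose bonds change, and one ring bond from C3, another such atom. In the 4-cyanophenyl member, the cyano group stands across the benzene ring from C5.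

Lower means more negative or less positive, and a lower member is named only where the two differ by more than 1.0 kcal/mol; the structures of reactants and products were optimised once, at B3LYP-D3(BJ)/def2-SVP, and both levels use them; only the level changes; the reaction energies stay electronic and in the gas phase; right-hand side less left-hand side, taken between the reactant and the product, each at its lowest located minimum: that is either member's reaction energy.

At B3LYP/def2-SVP the fluoro member shows a reaction energy of 9.5 kcal/mol, the 4-cyanophenyl member one of 8.9 kcal/mol; neither is named as the lower, since 0.6 kcal/mol is too close to call.

For the reaction energy at B3LYP-D3(BJ)/def2-SVP the calculation returns 9.3 kcal/mol for the fluoro member and 7.9 kcal/mol for the 4-cyanophenyl member, so that the 4-cyanophenyl member lies 1.4 kcal/mol lower.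

Run the 4-cyanophenyl member's reaction forwards and the fluoro member's backwards, on paper: the energy of that exchange is the 4-cyanophenyl member's reaction energy less the fluoro member's.

As the level changes, the fluoro member's reaction energy shifts by -0.2 kcal/mol, the 4-cyanophenyl member's by -1.0 kcal/mol; with its sign, the difference is -0.6 kcal/mol before and -1.4 kcal/mol after the change, 0.8 kcal/mol apart.

For 132 counted pairs from 107 reactions of the class, a pair's difference changes by a median of 0.5 kcal/mol, against 1.1 kcal/mol for a reaction energy alone, both as sizes; in eight pairs out of ten the change is 0.9 kcal/mol or less; a lower member is named at B3LYP/def2-SVP in 94 pairs; at B3LYP-D3(BJ)/def2-SVP that member stays lower in 90, gives way in none, and the call is too close in 4; the pairs counted for the class include this pair.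

In the case of one more pair from this class, carry the difference at B3LYP/def2-SVP over unchanged; eight times out of ten the difference at B3LYP-D3(BJ)/def2-SVP lies within 0.9 kcal/mol of that; in 90 of the 94 ranked pairs the lower member stays the same; a difference changes by 0.5 kcal/mol in the median, a reaction energy on its own shifts by 1.1 kcal/mol: at least twice as much; the 0.9 kcal/mol reflects how the differences scatter, not how accurate either level is.

Carried over unchanged, this pair's difference would be off by 0.8 kcal/mol, within the 0.9 kcal/mol allowed; the call is too close at B3LYP/def2-SVP; at B3LYP-D3(BJ)/def2-SVP the lower reaction energy belongs to the 4-cyanophenyl member.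

How often such an estimate holds was counted on some computed cases of the class; for further cases it may hold less often.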